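A: The forecaster saw the drawn step and the bonds that change: `c1(/[C:6](=[CH:7]\[C@]2(CCC=C3[C@@H]2CC[C@H]([C@]3(C)CCC=C(C)C)C)C)[O:1][CH2:9][CH:2]=[CH2:8])cocc1>>c1cc([C:6]([C@@H:7]([C@@]2([C@@H]3C(=CCC2)[C@](CCC=C(C)C)(C)[C@H](C)CC3)C)[CH2:8][CH:2]=[CH2:9])=[O:1])co1`. It saw no number of the calculation.

B: Which bonds are those?

A: C9-O1 breaks and C8-C7 forms. C6-C7 becomes single, O1-C6 rises to a double bond, C2-C9 becomes double, and C8-C2 turns into a single bond.

B: What do the two structures look like around those atoms?

A: In the reactant O1 joins C6 to C9, and C9 is bonded to C2. C6 bears a furan ring. C7 is bonded to a ring carbon that carries a methyl group, and that carbon belongs to one of two fused six-membered rings. In the product O1 is a carbonyl oxygen on C6, and C7 carries C8. Read left to right, the step is the Claisen rearrangement of an allyl enol ether.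

B: What did the forecaster make of the barrier?

A: The forecaster judged it from an unsubstituted parent system. The forecaster reasoned that the furan ring on C6 would stabilise a polarised transition state and lower the barrier.

B: What would work against that?

A: It expected the quaternary ring carbon beside C7 to raise the barrier and to delay bond formation. The forecaster concluded that the two effects would nearly cancel and that a net lowering would remain.

B: And the lengths of the changing bonds?

A: The forecaster pictured a dissociative transition state. It expected C9-O1 to be stretched and C8-C7 to remain long. The forecaster reasoned that the group on C7 and the furan ring would stretch C8-C7 beyond the parent's value.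

B: Where do the numbers come from?

A: The neural network potential OrbMol v2 produced coordinates and energies. Barriers start from the path's first minimum, as gas-phase electronic energy, save where noted. The barrier belongs to a single initial conformer.

B: How do the two sides compare in energy?

A: The two drawn species show a -21.0 kcal/mol reaction energy between the two end minima.

B: And the barrier?

A: The calculation yields a barrier that comes to 31.6 kcal/mol. The blind guess of 27.0 kcal/mol for the barrier was 4.6 kcal/mol too low.

B: What bonding does the saddle point have?

A: GFN2-xTB gave the bond orders, of Wiberg's kind. The two bonds that change most plainly in the drawing appear as C8-C7 with a bond order of 0.34 at the transition state and C9-O1 with a bond order of 0.44. Around them stand C6-C7 with a bond order of 1.41 and O1-C6 with a bond order of 1.36. The allyl part carries C2-C9 with a bond order of 1.39 and C8-C2 with a bond order of 1.53.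

B: Now the bond that breaks, in angstroms.

A: The reactant has a C9-O1 length of 1.43 Å at the path's start, and the saddle point has C9-O1 measuring 1.91 Å in the transition state. The forecast of 2.00 Å for C9-O1 came out 0.09 Å too long.

B: And the new bond?

A: The product has C8-C7 measuring 1.54 Å at the path's end, and the saddle point has a C8-C7 distance of 2.25 Å at the saddle point. The guess of 2.32 Å for C8-C7 proved 0.07 Å too long. The potential approximates ωB97M-V in def2-TZVPD. To agree with DFT on like steps, the energy of the saddle point was lowered by three tenths of a kcal/mol.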